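Student: For the step that joins `C/[N+:9]([O-:5])=[N:2]/C(F)(F)F` and `[CH:8]#[C:6]OC` into `COC1=CON(C)N1C(F)(F)F`, how high is the barrier at each level of theory?

Tutor: Start with the bonds. N2-C6 and O5-C8 are the two bonds that form. N2 carries the trifluoromethyl group and joins C6, the alkyne carbon that carries the methoxy group, while O5 joins the terminal carbon C8. None breaks outright as drawn: N2-N9 drops to a single bond, and the triple bond C6-C8 becomes a double bond. At the saddle point the reacting atoms form a ring of five atoms.

The saddle point and the minima on both sides were optimised at B3LYP-D3(BJ)/def2-SVP, and every other level is a single point on those geometries. Some questions are open. How high does the saddle point stand above the separated molecules at each level? What does each level give for the reaction energy? And by how much does each single point differ from the level of the geometries?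

The level is B3LYP-D3(BJ)/def2-SVP in the gas phase and the energies are given in electronic energy, unless something else is named; a barrier is counted from the separated molecules. The starting figure for this step is an 18.0 kcal/mol barrier in electronic energy above the separated molecules at B3LYP-D3(BJ)/def2-SVP in the gas phase. The first single point yields a 24.6 kcal/mol barrier in electronic energy above the separated molecules at M06-2X/6-311+G(d,p)//B3LYP-D3(BJ)/def2-SVP in the gas phase. Keeping that functional and changing the basis set brings a 26.9 kcal/mol barrier in electronic energy above the separated molecules at M06-2X/def2-TZVP//B3LYP-D3(BJ)/def2-SVP in the gas phase. The last single point comes out as a 26.3 kcal/mol barrier in electronic energy above the separated molecules at ωB97X-D/6-311+G(d,p)//B3LYP-D3(BJ)/def2-SVP in the gas phase.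

Now the whole step, from the two reactants to the ring product. The optimised structures themselves have a reaction energy of -43.5 kcal/mol in electronic energy between the separate, relaxed molecules of the two sides at B3LYP-D3(BJ)/def2-SVP in the gas phase. The first single point brings a reaction energy of -44.2 kcal/mol in electronic energy between the separate, relaxed molecules of the two sides at M06-2X/6-311+G(d,p)//B3LYP-D3(BJ)/def2-SVP in the gas phase. Next stands a reaction energy of -42.7 kcal/mol in electronic energy between the separate, relaxed molecules of the two sides at M06-2X/def2-TZVP//B3LYP-D3(BJ)/def2-SVP in the gas phase. The last single point has a reaction energy of -41.4 kcal/mol in electronic energy between the separate, relaxed molecules of the two sides at ωB97X-D/6-311+G(d,p)//B3LYP-D3(BJ)/def2-SVP in the gas phase.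

What separates each single-point barrier from the starting figure? Taking the levels in the same order, set against B3LYP-D3(BJ)/def2-SVP, M06-2X/6-311+G(d,p)//B3LYP-D3(BJ)/def2-SVP raises the barrier, counted from the separated molecules, by 6.5 kcal/mol, both in electronic energy in the gas phase. Next, set against B3LYP-D3(BJ)/def2-SVP, M06-2X/def2-TZVP//B3LYP-D3(BJ)/def2-SVP raises the barrier, counted from the separated molecules, by 8.9 kcal/mol, both in electronic energy in the gas phase. Finally, set against B3LYP-D3(BJ)/def2-SVP, ωB97X-D/6-311+G(d,p)//B3LYP-D3(BJ)/def2-SVP raises the barrier, counted from the separated molecules, by 8.3 kcal/mol, both in electronic energy in the gas phase.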